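At the reactant end of the path, before any bond has started to change, the molecule is the open-chain species on the left of `C[N+:5]([C-:6](c1ccc(C(F)(F)F)cc1)[CH:4]=[CH2:1])=[CH2:3]>>C[N:5]1[C:6](c2ccc(C(F)(F)F)cc2)=[CH:4][CH2:1][CH2:3]1`. As drawn, from left to right, this step is a 1,5-electrocyclisation of a C-vinyl azomethine ylide. The reactant carries two formal charges, a positive one on N5 and a negative one on C6, and is neutral overall. N5 is bonded to three carbon atoms: the carbon of a methyl group, C6 through a single bond, and C3 through a double bond. C3 is a methylene end, with two hydrogens and no other substituent. C6 is bonded to N5, to C4 and to a phenyl ring, and that ring has a trifluoromethyl group at the position para to C6. C4 bears one hydrogen and is joined to C1 by a double bond, and C1 is a second methylene end. C4 and C1 thus make up the vinyl group on C6. Read from one end to the other, the reacting atoms run C3, N5, C6, C4, C1: a chain of five atoms with a double bond at each end and the negatively charged C6 at its centre. Of the substituents on this chain, the methyl group stands on N5 and the aryl ring on C6, while C4, C1 and C3 bear hydrogen alone.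

The product `C[N:5]1[CH2:3][CH2:1][CH:4]=[C:6]1c1ccc(C(F)(F)F)cc1` has no formal charge and holds a five-membered ring with one nitrogen. The two methylene ends are the atoms that meet: C3-C1 forms, the one new bond of the step, so the chain closes on itself. C6-C4 rises to a double bond. N5-C3 drops to a single bond, and C4-C1 drops to a single bond. No bond breaks. In the product, N5 is a neutral ring nitrogen that still bears its methyl group. C6 still bears the aryl ring, and C4 keeps its one hydrogen. C1 and C3 are now ring methylene groups, each with two hydrogens, bonded to each other. None of the bonds within the methyl group, the phenyl ring or the trifluoromethyl group is among those that change.

Energies are electronic, at B3LYP-D3(BJ)/def2-SVP in the gas phase, counted from the minimum at the reactant end of the path; how far a bond has come means the share made of its change in Wiberg bond order between the path's two ends. The barrier comes to 8.4 kcal/mol, the reaction energy to -40.4 kcal/mol. At the saddle point C3-C1 measures 2.45 Å (bond order 0.41). At the saddle point the forming bond has come 31% of its way; its class, 95 steps computed alike, has a median of 31%, with eight of ten from 30% to 33%: this step lies at that median. These steps split at their median reaction energy, -40.9 kcal/mol: the more downhill half has its saddle points at a median of 31%, the other half at 32%: within a point of each other: in this class the two halves do not part; this step is of the less downhill half. Three classes, computed alike and ordered by their median reaction energies, each with that median and, behind it, the median of how far the bonds have come at its saddle points: this step's own class, 95 steps: -40.9 kcal/mol, 31%; 59 steps of the kind a 1,3-shift of boron from carbon to oxygen in an alpha-boryl ketone: -13.4 kcal/mol, 52%; 218 steps of the kind a [1,5]-sigmatropic shift of a silyl group around a cyclopentadiene ring: +1.8 kcal/mol, 51%. Within 2 points of the median of this step's class: there lie eight of ten or more of its steps, and so much a next step of the class has to allow for.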